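Bonds to make and break in `C[c:9]1[c:6](O)[c:3](O)[nH][cH:4]1>>C[C:9]1=[C:6](O)[C:3]2(O)N[CH:4]12`: C3-C4 forms, and no bond breaks as drawn. A class means here the same pattern of bonds that form, break or change their order, between the same elements; its members are steps of two public data sets, computed anew.

Reactant first. It's a pyrrole: a five-membered ring of the nitrogen, C3, C6, C9 and C4, with the nitrogen carrying its hydrogen. Walking round from the nitrogen, C3 bears a hydroxyl group, C6 bears a second hydroxyl group, C9 bears a methyl group and C4 bears a hydrogen. So the two hydroxyl groups stand on neighbouring ring carbons, and C3 and C4 are the two ring carbons bonded to the nitrogen. Those two share the nitrogen as a neighbour and have no bond to each other in the drawing. In the Kekulé drawing the double bonds are C3-C6 and C9-C4, with C6-C9 single between them.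

One molecule goes in and one comes out, with the same atoms, and no hydrogen moves from one atom to another. The new bond joins the two carbons flanking the nitrogen. C3-C6 drops to a single bond. C9-C4 drops to a single bond. C6-C9 rises to a double bond. The nitrogen is bonded to C3 and to C4 on both sides of the arrow.

The product is bicyclic: a three-membered ring of the nitrogen, C3 and C4 shares the new bond with a four-membered ring of C3, C6, C9 and C4. C3 now bears its hydroxyl group, the nitrogen, C6 and C4, all by single bonds; C4 bears its hydrogen, the nitrogen, C9 and C3, also by single bonds. The one double bond in the molecule has a hydroxyl group at C6 and a methyl group at C9.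

Counted from the minimum at the reactant end of the path: electronic energies, gas phase, geometries from B3LYP-D3(BJ)/def2-SVP throughout. This step's barrier reads 93.0 kcal/mol at M06-2X/def2-TZVP and 90.9 kcal/mol at ωB97M-V/def2-TZVP, a move by -2.1 kcal/mol. Among the 60 steps of its class computed alike the median move is -1.2 kcal/mol; between -1.9 kcal/mol and -0.7 kcal/mol lie eight of ten: this step lies under the lower end of that span. Add the class's median to a barrier at M06-2X/def2-TZVP: in eight of ten or more of these steps the sum lay within 0.7 kcal/mol of the barrier at ωB97M-V/def2-TZVP; on a next step of the class allow for as much. On this step itself 93.0 kcal/mol with the median added gives 91.8 kcal/mol, 0.9 kcal/mol from the 90.9 kcal/mol at ωB97M-V/def2-TZVP: outside that allowance; taken as it is, the barrier at M06-2X/def2-TZVP misses that at ωB97M-V/def2-TZVP by 2.1 kcal/mol; this step is itself among the 60 steps counted.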